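`COC(=O)OC[CH2:9][C:5](=O)[CH:4]=[N+:8]=[N-:7]>>COC(=O)OC[CH2:9][CH:4]=[C:5]=O.[N:8]#[N:7]`

`O=[C:5]([CH:4]=[N+:8]=[N-:7])[CH2:9]CC1CCC1>>[N:7]#[N:8].O=[C:5]=[CH:4][CH2:9]CC1CCC1`

As drawn, from left to right, either reaction is a Wolff rearrangement.

What stays the same in both: the reacting core, a diazo ketone with identical atom labels. C5 is the ketone carbon. It is bonded to its oxygen, to the diazo carbon C4 and to the methylene carbon C9. C4 bears one hydrogen and the nitrogen pair N8 and N7, with N8 attached to C4. Three drawn bond changes to keep straight: C9-C4 forms, C9-C5 breaks, C4-N8 breaks. So C9 shifts from C5 over to C4, and the nitrogen pair leaves. C5-C4 rises to a double bond, and N7-N8 to a triple bond. Products, both cases: molecular nitrogen from N7 and N8, plus a ketene, with C5 double-bonded to its oxygen and C4 bearing C9 and its hydrogen.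

Now the one change. Past C9, each chain has one unlabelled methylene carbon, and the varied group sits there. In the methoxycarbonyloxy member, that carbon is attached to the group through an oxygen. In the cyclobutyl member, it is attached to a ring carbon. That ring has four carbons. Note for later: the group's carbon is next to C9, an atom that changes bonds, and the group stays intact in the ketene.

For either member a barrier is the height above the reactant at its lowest located minimum; both kinds of energy rest on the geometries computed at B3LYP-D3(BJ)/def2-SVP, and the harmonic frequencies are computed there too; the level and the medium stay the same throughout: B3LYP-D3(BJ)/def2-SVP, in the gas phase; which barrier is the lower is said only for gaps over 1.0 kcal/mol; a zero-point-corrected energy holds the electronic energy and the zero-point energy of the harmonic vibrations.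

The methoxycarbonyloxy member's barrier stands at 45.1 kcal/mol and the cyclobutyl member's at 43.6 kcal/mol in electronic energy; the cyclobutyl member's is the lower by 1.5 kcal/mol.

In the zero-point-corrected energy the calculation gives 41.1 kcal/mol for the methoxycarbonyloxy member and 40.0 kcal/mol for the cyclobutyl member: the two lie 1.1 kcal/mol apart, and the cyclobutyl member has the lower barrier.

Going from electronic energy to the zero-point-corrected energy, the barrier of the methoxycarbonyloxy member moves by -4.0 kcal/mol, that of the cyclobutyl member by -3.6 kcal/mol: the gap (the cyclobutyl member's barrier less the methoxycarbonyloxy member's) goes from -1.5 kcal/mol to -1.1 kcal/mol and so moves by 0.4 kcal/mol.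

For the 135 pairs counted in this class, which 108 reactions make up, the median size of a barrier's move is 3.7 kcal/mol, that of a gap's move 0.2 kcal/mol; 0.4 kcal/mol or less holds for eight of ten gaps; where the gap is called in electronic energy, in 64 pairs, the order holds in the zero-point-corrected energy in 54, turns in none and is too close to call in 10; the count holds this pair too.

With a further pair of the class in view, take the gap in electronic energy as the estimate of the gap in the zero-point-corrected energy, usually to within 0.4 kcal/mol; a single barrier is another matter: its median move, 3.7 kcal/mol, is at least twice the gap's, 0.2 kcal/mol; these numbers leave aside how near the harmonic treatment comes to the truth.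

This pair's own move of the gap, 0.4 kcal/mol, lies within the 0.4 kcal/mol of eight in ten; the cyclobutyl member has the lower barrier in electronic energy and in the zero-point-corrected energy alike: the order holds.

How often such an estimate holds was counted on some computed cases of the class; for further cases it may hold less often.

Outside that comparison, on the same geometries, the more reliable ωB97M-V/def2-TZVP gives electronic barriers of 33.0 kcal/mol for the methoxycarbonyloxy member and 33.4 kcal/mol for the cyclobutyl member. By those values the two barriers are too close to rank. With zero-point energy, by the same corrections as above, they become 29.0 kcal/mol for the methoxycarbonyloxy member and 29.8 kcal/mol for the cyclobutyl member, so there the two barriers are too close to rank.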